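How does the reaction `N[C:2](C[CH:1]([OH:9])[CH3:6])=[O:3]>>N[C:2](C[CH:1]=[O:9])([OH:3])[CH3:6]` run along its path from the reactant end to the product end, where does its transition state lie, and do its bonds change together or one after the other?

At the reactant end, C1 carries the methyl carbon C6, a hydrogen, the hydroxyl oxygen O9 with its hydrogen H9, and a methylene group joined to C2. C2 is the carbon of the amide group: it carries the amino nitrogen and the doubly bonded O3, and it has three neighbours in all.

The drawing of the product puts C6 on C2 and the former H9 on O3. C2 now has four neighbours: the amino nitrogen, O3, C6 and the methylene group. C1 has three: its hydrogen, the methylene group and O9, which is now doubly bonded. Each of the two moving atoms leaves one partner and takes up another: C6 leaves C1 for C2, and H9 leaves O9 for O3. Two bonds form, C6-C2 and O3-H9. Two bonds break, C1-C6 and O9-H9. C1-O9 rises to a double bond, and C2-O3 drops to a single bond. The methylene link between C1 and C2 is drawn the same on both sides, and so is the nitrogen on C2. At the transition state the reacting atoms form a ring of six atoms: C1, C6, C2, O3, H9 and O9.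

That leaves the open questions. How high is the barrier? Where on the path does the transition state lie? Which bonds change in step, and which change in sequence?

For the energies, unless something else is named, an energy here is an electronic energy at B3LYP-D3(BJ)/def2-SVP in the gas phase, and a barrier is counted from the minimum at the reactant end of the path. For the bonds, the bond orders are of Wiberg's kind, in the IAO basis and the charges are IAO charges.

The four bonds that form and break are the ones to look at along the path. At 1% of the stretch of the path in which the bonds change the electronic energy at B3LYP-D3(BJ)/def2-SVP in the gas phase is 21.6 kcal/mol above the minimum at the reactant end of the path, with C6-C2 at 2.55 Å (bond order 0.01), O3-H9 at 1.66 Å (0.12), C1-C6 at 1.75 Å (0.93), O9-H9 at 0.98 Å (0.75).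

The next place to look is the top of the path. The same four distances are to be read there, O3-H9 and O9-H9 around the hydrogen, C1-C6 and C6-C2 around the methyl carbon. At 52% of that stretch the energy is 74.5 kcal/mol, with C6-C2 at 2.26 Å (bond order 0.33), O3-H9 at 1.03 Å (0.66), C1-C6 at 2.25 Å (0.34), O9-H9 at 1.56 Å (0.19).

At 52% of that stretch the path is not yet at its end: the energy there lies 51.1 kcal/mol above the minimum at the product end of the path. The step has a reaction energy in electronic energy between the minima at the two ends of the path at B3LYP-D3(BJ)/def2-SVP in the gas phase that comes to 23.4 kcal/mol.

Where, then, does the transition state lie? The transition state comes at 52% of the stretch of the path in which the bonds change, and judged by how far the bond changes have come, the transition state is late.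

How high is it? The climb to it comes out as a barrier in electronic energy above the minimum at the reactant end of the path at B3LYP-D3(BJ)/def2-SVP in the gas phase that comes to 74.5 kcal/mol. Beside it stands a barrier in electronic energy above the minimum at the reactant end of the path at ωB97M-V/def2-TZVP//B3LYP-D3(BJ)/def2-SVP in the gas phase that comes to 78.9 kcal/mol.

What form does the path take as a whole? In the calculation, the path runs in one stage.

Do the bonds change together or one after the other? For the hydrogen, O9-H9 reaches half of its change at 34% of the stretch of the path in which the bonds change, and O3-H9 reaches half of its change at 34% of that stretch. For the methyl carbon, C1-C6 reaches half of its change at 43% of that stretch, and C6-C2 reaches half of its change at 62% of that stretch. Along the path O9-H9 and O3-H9 change together. Along the path O3-H9 changes before C6-C2, and along the path O9-H9 changes before C6-C2.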